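`C=CC[N:4]=[N+:7]=[N-:9].Fc1cc(F)cc(C[C:1]#[CH:2])c1`

We start with the ring of five atoms in which the bonds change: N4, N7 and N9 of the azide chain, and C2 and C1 of the triple bond. The whole step stands on the board as `C=CC[N:4]=[N+:7]=[N-:9].Fc1cc(F)cc(C[C:1]#[CH:2])c1>>C=CC[n:4]1[n:7][n:9][cH:2][c:1]1Cc1cc(F)cc(F)c1`. As drawn, from left to right, this step is a 1,3-dipolar cycloaddition of an azide to an alkyne.

N4 carries the allyl group. N7 sits in the middle of the chain with its formal positive charge, and N9 at the open end with its formal negative charge. N4-N7 and N7-N9 are both drawn double on the left. C1-C2 is the triple bond: C2 bears its hydrogen, and C1 bears the methylene group that leads to the ring with its two fluorine atoms. Two bonds form, N4-C1 and N9-C2. N7 stands in the ring of reacting atoms and forms no new bond of its own. On the right the drawing shows a five-membered ring with the allyl group and the methylene group on neighbouring ring atoms.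

Here the level is B3LYP-D3(BJ)/def2-SVP in the gas phase, energies are told in electronic energy and a barrier is measured from the complex of the two partners, save where something else is named. The bond orders are of Wiberg's kind, in the IAO basis.

We keep our eyes on two pairs of atoms, N4 with C1 and N9 with C2. What are the distances between them, and where does the energy stand, near the start of the stretch we follow? 2% into the stretch of the path in which the bonds change, the electronic energy at B3LYP-D3(BJ)/def2-SVP in the gas phase stands at 11.5 kcal/mol above the complex of the two partners; N4-C1 is 2.48 Å long (bond order 0.07), N9-C2 is 2.48 Å long (0.08).

Where on that stretch does the transition state lie? The transition state lies at 31% of the stretch of the path in which the bonds change.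

How high does that saddle point stand? In the calculation the climb comes out as an 18.5 kcal/mol barrier at B3LYP-D3(BJ)/def2-SVP in the gas phase, in electronic energy, above the complex of the two partners. The calculation also gives a 23.7 kcal/mol barrier at ωB97M-V/def2-TZVP//B3LYP-D3(BJ)/def2-SVP in the gas phase, in electronic energy, above the complex of the two partners.

How far have the bond changes come at that saddle point? Judged by how far the bond changes have come at the transition state, 22% on average (under 40% early, over 60% late), the transition state is early; the per cent of the stretch says where it lies on the way, which is another measure. The path runs in one stage.

And at the other edge of the stretch, what are the lengths and bond orders of N4-C1 and N9-C2? 100% into the stretch of the path in which the bonds change, the electronic energy at B3LYP-D3(BJ)/def2-SVP in the gas phase stands at 56.1 kcal/mol below the complex of the two partners; N4-C1 is 1.47 Å long (bond order 1.16), N9-C2 is 1.38 Å long (1.30). The path goes on beyond the point at 100% of that stretch: the energy there is still 13.3 kcal/mol above the minimum at the product end of the path. The calculation closes with a -69.4 kcal/mol reaction energy at B3LYP-D3(BJ)/def2-SVP in the gas phase, in electronic energy, between the minima at the two ends of the path.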